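`C[CH:1]=[O:5].C[CH2:9][O:3][NH2:2]`

At the saddle point the reacting atoms form a ring of six: C1, O5, H2, N2, C9 and O3. Every bond that changes lies between neighbours in this ring.

What are the two molecules that enter? One is `C[CH:1]=[O:5]`, whose carbonyl carbon is C1 and whose carbonyl oxygen is O5. The other is `C[CH2:9][O:3][NH2:2]`, in which the ethyl carbon C9 is bonded to O3, O3 to N2, and N2 carries H2.

What has to happen to reach `C[CH2:9][NH:2][O:3][CH:1](C)[OH:5]`? C1-O3, C9-N2 and O5-H2 form. C9-O3 and N2-H2 break. C1-O5 drops to a single bond. The link between O3 and N2 is drawn single on both sides of the step. The ethyl group thus ends on nitrogen, and O5 ends as a hydroxyl group on C1.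

Where were the structures located? The saddle point and the minima on both sides were optimised at B3LYP-D3(BJ)/def2-SVP, and each other level is a single point on those structures. One convention comes before any energy: unless something else is named, an energy here is an electronic energy at B3LYP-D3(BJ)/def2-SVP in the gas phase, and a barrier is counted from the separated molecules.

How high is the barrier at the level of the optimisation, how high at the same name without its added term, and how high at the remaining level? According to the calculation, with the saddle point and the minima on both sides kept as optimised at B3LYP-D3(BJ)/def2-SVP, the barrier in electronic energy above the separated molecules in the gas phase comes to 66.1 kcal/mol at B3LYP-D3(BJ)/def2-SVP, 70.1 kcal/mol at B3LYP/def2-SVP and 69.5 kcal/mol at ωB97M-V/def2-TZVP.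

How does each of the two other levels stand against the level of the optimisation? For the former, in electronic energy in the gas phase, the change from B3LYP-D3(BJ)/def2-SVP to B3LYP/def2-SVP//B3LYP-D3(BJ)/def2-SVP raises the barrier, counted from the separated molecules, by 4.0 kcal/mol.

For the latter, in electronic energy in the gas phase, the change from B3LYP-D3(BJ)/def2-SVP to ωB97M-V/def2-TZVP//B3LYP-D3(BJ)/def2-SVP raises the barrier, counted from the separated molecules, by 3.4 kcal/mol.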